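`FC(F)(F)[C:2]1=[C:7](c2ccccc2)[C@@H:4]2CC[C@H:1]1[C:6]2=[O:5]>>[O+:5]#[C-:6].FC(F)(F)[C:2]1=[CH:1]CC[CH:4]=[C:7]1c1ccccc1`

`FC(F)[C:2]1=[C:7](c2ccccc2)[C@@H:4]2CC[C@H:1]1[C:6]2=[O:5]>>[O+:5]#[C-:6].FC(F)[C:2]1=[CH:1]CC[CH:4]=[C:7]1c1ccccc1`

One class holds both reactions shown: taken from left to right as drawn, either one is a cheletropic loss of carbon monoxide from a cyclic ketone to a diene.

The single change between the two structures is one atom of the group on C2: the trifluoromethyl member carries three fluorines on that group's carbon, the difluoromethyl member two fluorines and a hydrogen. The left-hand side of each reaction is one molecule, a bridged bicyclic ketone. Its carbonyl carbon C6, double-bonded to O5, spans C1 and C4. The right-hand side of each reaction holds two molecules. One is carbon monoxide, made up of C6 and O5. The other is a six-membered carbon ring with two double bonds.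

Two bonds break, C4-C6 and C1-C6, and C6 is then bound to O5 alone. No pair of atoms is bonded on the right-hand side that stands unbonded on the left-hand side. C4-C7 rises to a double bond, and so does C2-C1. C7-C2 drops to a single bond. C6-O5, drawn double in the ketone, is drawn triple in carbon monoxide, with a formal charge on each of its atoms.

The changed group stands on C2 on both sides. That atom belongs to both C2-C1 and C7-C2, and it is next to C1, one end of the broken C1-C6. C7 separates it from C4. On the right-hand side C2 is an inner carbon of the diene, between C1 and C7.

Reaction energies are ranked with their signs, the more negative being the lower, and not ranked at 1.0 kcal/mol or less apart; both reaction energies are defined alike: the difference between the separate, relaxed molecules of the two sides, with the left-hand side subtracted; reactants and products keep the structures optimised at B3LYP-D3(BJ)/def2-SVP, at whichever level their energy is computed; only the level changes; the reaction energies stay electronic and in the gas phase.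

The trifluoromethyl member has a reaction energy of 12.9 kcal/mol at B3LYP-D3(BJ)/def2-SVP, the difluoromethyl member one of 14.2 kcal/mol: a difference of 1.3 kcal/mol, and the trifluoromethyl member lies lower.

The reaction energies at B3LYP-D3(BJ)/def2-TZVP are 6.9 kcal/mol (the trifluoromethyl member) and 8.3 kcal/mol (the difluoromethyl member): a difference of 1.4 kcal/mol, and the trifluoromethyl member lies lower.

The difluoromethyl member's reaction energy less the trifluoromethyl member's equals the energy of an exchange on paper, in which the difluoromethyl member's reaction runs forwards and the trifluoromethyl member's backwards.

The trifluoromethyl member's reaction energy shifts by -6.0 kcal/mol between B3LYP-D3(BJ)/def2-SVP and B3LYP-D3(BJ)/def2-TZVP; the difluoromethyl member's shifts by -5.9 kcal/mol; with its sign, the difference is +1.3 kcal/mol before and +1.4 kcal/mol after the change, 0.1 kcal/mol apart.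

In this class, where 320 pairs of 264 reactions are counted, signs aside, the median is 6.2 kcal/mol for a reaction energy's shift and 0.3 kcal/mol for a difference's change, and 0.7 kcal/mol bounds the change in eight pairs out of ten; a lower member can be named at B3LYP-D3(BJ)/def2-SVP in 192 pairs: at B3LYP-D3(BJ)/def2-TZVP the same member is lower in 162, the other in 1, and the call is too close in 29; this pair was itself counted.

For one more pair from the class, estimate the difference at B3LYP-D3(BJ)/def2-TZVP by the one at B3LYP-D3(BJ)/def2-SVP; eight times out of ten the two lie within 0.7 kcal/mol; the lower member stays the lower in 162 of 192 pairs that can be ranked; single reaction energies are shifted at least twice as much, 6.2 kcal/mol against 0.3 kcal/mol in the median; the counts compare one setting with the other and give no verdict on either level.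

This pair's own difference changes by 0.1 kcal/mol between the two settings, within the rule's 0.7 kcal/mol; and the trifluoromethyl member keeps the lower reaction energy from B3LYP-D3(BJ)/def2-SVP to B3LYP-D3(BJ)/def2-TZVP.

How often such an estimate holds was counted on some computed cases of the class; for further cases it may hold less often.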